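What could the forecaster see, and what could it not? It had a drawing and a list, with no energy, no distance and no charge. The drawing is `O=[C:8]1[CH2:1][C:6](C2CC2)=[CH:9][CH2:4][O:7]1`, a six-membered ring that holds one oxygen atom, a carbonyl group and a ring double bond, with a cyclopropyl group as its one substituent. C8 carries the carbonyl oxygen and is bonded to C1 and O7. C6 carries the cyclopropyl group and is joined by the double bond to C9, and C4 closes the ring through O7. The list was given too: C1-C8 and C4-O7 break, C6-C9 drops to a single bond, and C1-C6, C9-C4 and O7-C8 rise to double bonds. What leaves the ring is `O=C=O`, and what stays behind is `C=CC(=C)C1CC1`.

From these structures the forecaster reasoned that this was a concerted retro-cycloaddition, the reverse of adding carbon dioxide to a diene. It judged that the departure of so stable a molecule through a cyclic array of electrons would set the scale of the barrier. It expected the cyclopropyl group on C6 to donate into positive charge relayed from C4 and to trim the barrier on that account. The forecaster reasoned that C4-O7 was the weaker and more polar bond. It argued that C1-C8 would be slower to break, with only weak stabilisation available at C1. It still expected the carbon-oxygen distance to be the shorter of the two, since a stretched carbon-oxygen bond should be intrinsically shorter. The forecaster thought the reaction close to thermoneutral, with the strong double bonds of carbon dioxide and the conjugated diene balancing the two broken single bonds. It concluded that the transition state should sit near the middle of the path.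

What has to be known first? There must be a saddle point to measure at all. The calculation locates one with a single imaginary frequency of 401i cm-1, and the path runs in one stage.

Next comes the carbon-carbon bond. The optimised structures have a C1-C8 distance of 1.52 Å at the reactant end of the path and a C1-C8 distance of 1.70 Å at the transition state. The forecast of 2.20 Å for C1-C8 is 0.50 Å longer than the calculated value.

The carbon-oxygen bond needs the same test. Here the geometry has a C4-O7 distance of 1.43 Å at the reactant end of the path and a C4-O7 distance of 2.25 Å at the transition state. The forecast of 2.05 Å for C4-O7 is 0.20 Å shorter than the calculated value.

How high is the saddle point? The answer needs a stated footing: barriers are counted from the reactant at its lowest located minimum; unless something else is named they are given in electronic energy, in the gas phase, at ωB97M-V/def2-TZVP//B3LYP-D3(BJ)/def2-SVP. Several functionals can then be asked in turn, and on the geometries optimised at B3LYP-D3(BJ)/def2-SVP, the saddle point's and those of the minima on both sides, the barrier in electronic energy above the reactant at its lowest located minimum in the gas phase comes to 35.0 kcal/mol at B3LYP-D3(BJ)/def2-SVP, 43.4 kcal/mol at M06-2X/6-31G(d), 41.7 kcal/mol at M06-2X/def2-TZVP, 40.3 kcal/mol at PBE0-D3(BJ)/def2-SVP and 40.2 kcal/mol at ωB97M-V/def2-TZVP. The blind forecast of 37.0 kcal/mol for the barrier in electronic energy above the reactant at its lowest located minimum at ωB97M-V/def2-TZVP//B3LYP-D3(BJ)/def2-SVP in the gas phase lies 3.2 kcal/mol under the calculated value.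

Does a surrounding medium alter that climb? Going from the gas phase to the SMD (solvation model based on density) continuum model of acetonitrile at B3LYP-D3(BJ)/def2-SVP, in electronic energy, lowers the barrier, counted from the reactant at its lowest located minimum, by 2.6 kcal/mol. Going from the gas phase to the SMD (solvation model based on density) continuum model of toluene at B3LYP-D3(BJ)/def2-SVP, in electronic energy, moves the barrier, counted from the reactant at its lowest located minimum, by 0.9 kcal/mol, which counts as about the same. And what separates the two ends of the step? For the step as a whole the calculation has a 2.9 kcal/mol reaction energy in electronic energy between the separate, relaxed molecules of the two sides at ωB97M-V/def2-TZVP//B3LYP-D3(BJ)/def2-SVP in the gas phase.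

One question remains, and it needs a scale for the state of each bond: charges are IAO charges and bond orders are Wiberg bond orders in the IAO basis, at B3LYP-D3(BJ)/def2-SVP. The four bonds that stay in the molecules show a C1-C6 bond order of 1.21 at the transition state, a C9-C4 bond order of 1.55 and an O7-C8 bond order of 1.50, next to a C6-C9 bond order of 1.35. For the pair that break, the bond order of C4-O7 at the transition state, 0.26, is smaller than that of C1-C8, 0.69. C1-C8 has covered 28% of the way to its product bond order at the transition state, and C4-O7 has covered 72% of the way to its product bond order. The motion at the saddle point can be asked as well: of the stretching of the two breaking bonds in the imaginary mode, C4-O7 makes up 63%. The two breaking bonds have made 50% of their change in bond order on average at the transition state. The blind forecast that the transition state would be central holds: this is a central transition state.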